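What does the change `FC(F)CC[S@@H+:4][SiH2-:1]>>FC(F)CC[S:4][SiH3:1]` cost, and where between its two ends does the saddle point lie? The step drawn here, read from left to right, is a shift of a hydrogen from sulfur to silicon in the Lewis adduct of a silylene with a single thiol molecule, the second half of the insertion into the S-H bond, computed in the gas phase. On the left, S4 bears a formal positive charge and carries H4, Si1 and a chain of three carbons; Si1 bears a formal negative charge and two further hydrogens. Two methylene groups separate S4 from the end carbon of the chain, which holds the two fluorines. On the right, both formal charges are gone, S4 carries no hydrogen and Si1 carries three. Si1-H4 forms and S4-H4 breaks, so H4 moves between two atoms that stay bonded to each other. Three matters are open. How far does H4 stand from each of these atoms at the saddle point? Which of the two bonds has come further there? And what becomes of the formal charges on the way?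

The scale for H4 comes from the ends of the path, with S4-H4 measuring 1.36 Å at the reactant end of the path and Si1-H4 measuring 1.49 Å at the product end of the path. Between them, the saddle point shows lengths of 1.67 Å for Si1-H4 and 1.61 Å for S4-H4 at the transition state. By bond order is meant the Wiberg bond order in the IAO basis, by charge the IAO charge, at B3LYP-D3(BJ)/def2-SVP. The optimised transition state has an Si1-H4 bond order of 0.52 at the transition state and an S4-H4 bond order of 0.46. For the two bonds in question, at the transition state, Si1-H4 and S4-H4 are about equally far along, with a synchronicity of 0.99 at the transition state. Si1-S4, drawn single on both sides, has an Si1-S4 bond order of 0.79 at the transition state. The saddle point is central, and the path runs in one stage.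

Now the formal charges. The path starts with a charge of -0.06 e on Si1 at the reactant end of the path and a charge of 0.22 e on S4. The saddle point has a charge of 0.17 e on Si1 at the transition state and a charge of -0.03 e on S4.

The cost remains. The level is ωB97M-V/def2-TZVP//B3LYP-D3(BJ)/def2-SVP in the gas phase, the energies are given in electronic energy and a barrier is counted from the reactant at its lowest located minimum, unless something else is named. The calculation finds a barrier that comes to 18.9 kcal/mol above the reactant at its lowest located minimum, in electronic energy at ωB97M-V/def2-TZVP//B3LYP-D3(BJ)/def2-SVP in the gas phase. The step closes with a reaction energy that comes to -45.5 kcal/mol between the reactant and the product, each at its lowest located minimum, in electronic energy at ωB97M-V/def2-TZVP//B3LYP-D3(BJ)/def2-SVP in the gas phase.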